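A: In `CC(=O)OCc1ccc[c:2]([N+:6]#[C-:3])c1>>CC(=O)OCc1ccc[c:2]([C:3]#[N:6])c1`, C2-C3 forms and C2-N6 breaks.

B: Start with the reactant. What is C2 as drawn?

A: C2 is a carbon of the six-membered benzene ring, and in the reactant it carries the isocyanide group through its nitrogen, N6.

B: And where does C3 stand in that group?

A: C3 is the terminal atom. In the reactant it is bonded to N6 alone, by a triple bond, and it bears the formal minus charge, while N6 bears the formal plus charge.

B: What does the product side show?

A: The two atoms have exchanged places on the ring. C2 is now bonded to C3, and N6 is the terminal atom of a cyano group.

B: Which atoms carry formal charges in the product?

A: None of them do. The nitrile is drawn with neutral atoms throughout.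

B: What happens to the triple bond between C3 and N6?

A: It is drawn triple on both sides, so C3 and N6 are joined at both ends of the step.

B: What else is on the ring?

A: There is one other substituent, meta to C2: a methylene group whose oxygen belongs to an acetate ester. The ring, the methylene group and the ester are drawn alike on both sides.

B: So C2 trades N6 for C3 as its partner, with one molecule on each side of the arrow?

A: Yes. Reactant and product are isomers, and the step is a rearrangement of the isocyanide to the nitrile.

B: How high is the barrier to that exchange?

A: Energies are electronic, at B3LYP-D3(BJ)/def2-SVP; the barrier is counted from the minimum at the reactant end of the path; each number in a solvent rests on single points at the gas-phase geometries and is set against the gas phase; 0.5 kcal/mol or less counts as about the same. For this step the calculation finds a barrier of 42.1 kcal/mol in the gas phase.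

B: In acetonitrile the conductor-like model raises the barrier by 0.3 kcal/mol and SMD lowers it by 0.5 kcal/mol: both count as about the same as in the gas phase.

A: In toluene the conductor-like model raises the barrier by 0.2 kcal/mol and SMD lowers it by 0.3 kcal/mol: both count as about the same as in the gas phase.

B: Between the two solvents in the conductor-like model the barrier differs by 0.1 kcal/mol, which counts as about the same.

A: By charge is meant the IAO charge.

B: The labelled atoms are the ring carbon C2, the isocyanide carbon C3 and the isocyanide nitrogen N6; at them C2-C3 forms and C2-N6 breaks.

A: Signs aside, the labelled atoms bear about as much charge at the transition state as at the reactant end of the path. Of every 100 steps computed alike whose labelled atoms bear about as much charge, signs aside, at the transition state, acetonitrile in the conductor-like model lowers the barrier in 48, leaves it about the same in 35 and raises it in 17: this step is one of the 35 with about the same barrier; in SMD acetonitrile leaves this step's barrier about the same.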